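`CC/[C:3]([C:8](=[OH+])[CH:6]=[CH2:4])=[CH:1]\F`

The positive charge of this cation stands on the protonated carbonyl oxygen, and that oxygen sits on C8. C8 has two carbon neighbours. One is C6, double-bonded to the methylene end C4. The other is C3, which bears the ethyl group and is double-bonded to C1, the carbon that bears the fluorine. The reaction as drawn is `CC/[C:3]([C:8](=[OH+])[CH:6]=[CH2:4])=[CH:1]\F>>CC[C:3]1=[C:8](O)[CH+:6][CH2:4][C@H:1]1F`.

As drawn, from left to right, this step is a Nazarov cyclisation.

The product as drawn holds a five-membered ring. C4-C1 forms and closes it. C4-C6 drops to a single bond, C3-C1 drops to a single bond, and C3-C8 rises to a double bond. The oxygen ends up in a hydroxyl group on C8, and the formal positive charge ends up on C6.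

Which number is the barrier of this ring closure, how does it vary with the kind of energy, and from which minimum is it counted? Where does the step end?

The kind of energy comes up for settling at once. Here, barriers are counted from the reactant at its lowest located minimum; unless something else is named they are given in electronic energy, in the gas phase, at ωB97M-V/def2-TZVP//B3LYP-D3(BJ)/def2-SVP. On that convention the ring closure has a 16.2 kcal/mol barrier in electronic energy above the reactant at its lowest located minimum at ωB97M-V/def2-TZVP//B3LYP-D3(BJ)/def2-SVP in the gas phase.

What do the vibrations do to that figure? Zero-point energy is the next term, and with it the step has a 15.4 kcal/mol barrier in electronic energy with zero-point energy above the reactant at its lowest located minimum at ωB97M-V/def2-TZVP//B3LYP-D3(BJ)/def2-SVP in the gas phase. Enthalpy comes next, with a 14.8 kcal/mol barrier in enthalpy above the reactant at its lowest located minimum at ωB97M-V/def2-TZVP//B3LYP-D3(BJ)/def2-SVP in the gas phase. On the level of the geometries, going from electronic energy to enthalpy at B3LYP-D3(BJ)/def2-SVP in the gas phase lowers the barrier, counted from the reactant at its lowest located minimum, by 1.4 kcal/mol.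

The free energy of activation is the gap in free energy between the saddle point and the starting minimum at a chosen temperature and standard state.

The harmonic treatment supplies a 16.2 kcal/mol barrier in free energy (harmonic, 1 atm) above the reactant at its lowest located minimum at ωB97M-V/def2-TZVP//B3LYP-D3(BJ)/def2-SVP in the gas phase. Going from electronic energy to free energy (harmonic, 1 atm) at B3LYP-D3(BJ)/def2-SVP in the gas phase moves the barrier, counted from the reactant at its lowest located minimum, by 0.0 kcal/mol, which counts as about the same. A change of standard state leads to a 16.2 kcal/mol barrier in free energy (harmonic, 1 M) above the reactant at its lowest located minimum at ωB97M-V/def2-TZVP//B3LYP-D3(BJ)/def2-SVP in the gas phase.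

And the low modes? Their treatment after Grimme brings a 16.1 kcal/mol barrier in free energy (low modes after Grimme, 1 atm) above the reactant at its lowest located minimum at ωB97M-V/def2-TZVP//B3LYP-D3(BJ)/def2-SVP in the gas phase. With the standard state changed as well, the calculation arrives at a 16.1 kcal/mol barrier in free energy (low modes after Grimme, 1 M) above the reactant at its lowest located minimum at ωB97M-V/def2-TZVP//B3LYP-D3(BJ)/def2-SVP in the gas phase.

Each of these figures starts from the reactant at its lowest located minimum. The path has a starting point of its own at its reactant end. Counted from there, the step has a 15.3 kcal/mol barrier in electronic energy above the minimum at the reactant end of the path at ωB97M-V/def2-TZVP//B3LYP-D3(BJ)/def2-SVP in the gas phase.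

Where does the step lead?

The ring closure has a reaction energy of -2.4 kcal/mol in electronic energy between the minima at the two ends of the path at B3LYP-D3(BJ)/def2-SVP in the gas phase.

The step shows a reaction energy of -4.4 kcal/mol in electronic energy between the minima at the two ends of the path at ωB97M-V/def2-TZVP//B3LYP-D3(BJ)/def2-SVP in the gas phase.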